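The reaction as drawn, `O[C:5]1=[CH:7]C[C:8](O)=[CH:6]N1>>O[C:5]12N[CH:6]1[C:8]1(O)C[CH:7]21`, places a hydroxyl group on C5 and another on C8, while C6 and C7 each carry one hydrogen. Two carbon-carbon bonds form and two carbon-carbon double bonds become single bonds: this pattern the step shares with the other members of its class, steps that start from one molecule, all from a public data set, all recomputed alike. The sorting looks at the changing bonds and at which of them share an atom, at nothing beyond in the molecule; the members hold up to 9 non-hydrogen atoms.

The reactant is a six-membered ring of five carbons and one nitrogen, with two carbon-carbon double bonds, C5-C7 and C8-C6. The ring nitrogen carries a hydrogen and is bonded to C5 and C6, and a methylene group links C7 and C8. C5 is the one reacting atom that bears both nitrogen and oxygen; C8 bears oxygen and the methylene carbon. C5-C6 forms between the two carbons flanking the nitrogen, and C8-C7 forms between the two carbons flanking the methylene group. C5-C7 drops to a single bond, and C8-C6 drops to a single bond. The product is tricyclic: the new bonds close one three-membered ring of C5, C6 and the nitrogen and another of C7, C8 and the methylene carbon, and each of these shares its new bond with the carbocycle of C5, C6, C8 and C7. Each of the four reacting carbons now has four single bonds, C5 and C8 to their hydroxyl groups among them, C6 and C7 to their hydrogens.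

On geometries from B3LYP-D3(BJ)/def2-SVP throughout: electronic energies in the gas phase, with barriers from the minimum at the reactant end of the path. This step's barrier is 95.1 kcal/mol at M06-2X/def2-TZVP and 93.0 kcal/mol at ωB97M-V/def2-TZVP: it moves by -2.1 kcal/mol. The 53 steps of its class computed alike show -0.8 kcal/mol in the median for that change, eight of ten between -2.1 kcal/mol and +1.3 kcal/mol: this step lies at the lower edge of that span. Here the allowance outweighs the class's median move, -0.8 kcal/mol; take the barrier at M06-2X/def2-TZVP of a next step computed alike and add the median of its class; the barrier at ωB97M-V/def2-TZVP should lie within 2.1 kcal/mol of that: the sum lay that near in eight of ten or more of the steps counted. This step's own barriers, 95.1 kcal/mol at M06-2X/def2-TZVP and 93.0 kcal/mol at ωB97M-V/def2-TZVP, differ by 2.1 kcal/mol; once the median is added the distance is 1.3 kcal/mol (the sum: 94.3 kcal/mol): within the allowance. This step belongs to the 53 steps counted.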